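The bonds to make and break stand in `C1CC1[C:1]([CH:2]=[CH2:7])=[O:9].C1C[CH:5]=[CH:6]1>>C1CC1[C:1]1=[CH:2][CH2:7][C@H:6]2CC[C@H:5]2[O:9]1`: C7-C6 and O9-C5 form, C7-C2, C1-O9 and C6-C5 each drop to a single bond, and C2-C1 rises to a double bond. The step drawn here, read from left to right, is a hetero-Diels-Alder reaction of a heterodiene with an alkene. The heterodiene `[CH2:7]=[CH:2][C:1](=[O:9])C1CC1` is a chain of four atoms, running from the carbonyl oxygen O9 through C1 and C2 to the terminal methylene carbon C7. C1 carries a cyclopropyl ring, C2 carries one hydrogen and C7 carries two. The alkene `[CH:5]1=[CH:6]CC1` is cyclobutene: its double bond between C5 and C6 lies in a four-membered ring, and each of these two carbons carries one hydrogen and one ring methylene group. The product `[CH:2]1=[C:1](C2CC2)[O:9][C@@H:5]2CC[C@@H:6]2[CH2:7]1` has a new six-membered ring that holds one oxygen and shares the C6-C5 bond with the four-membered ring. In it, C5 now bears O9 and C6 now bears C7. One level throughout, B3LYP-D3(BJ)/def2-SVP, gas phase, geometries and harmonic frequencies included; in this class two molecules meet at the saddle point; each barrier is taken from the separated molecules. Zero-point energy is what a molecule's vibrations keep at absolute zero; a barrier takes in its change from starting point to saddle point. This step has an electronic barrier of 13.7 kcal/mol; with zero-point energy it stands at 15.3 kcal/mol: a correction of +1.6 kcal/mol. 153 steps of the class are counted: their median correction is +1.7 kcal/mol, and four of five run from +1.4 kcal/mol to +2.0 kcal/mol; this step's correction lies inside that range. For a further step of the class: its electronic barrier plus 1.7 kcal/mol, margin 0.3 kcal/mol: enough in at least four of five counted steps. On this step the rule predicts 15.4 kcal/mol, the calculation finds 15.3 kcal/mol, 0.1 kcal/mol away, inside the margin.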